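`C/[N:1]=[C:9](\N)[C:6](C)(C)[C:5]#N`

Two bonds carry this rearrangement: N1-C5 forms and C6-C5 breaks. In the reactant `C/[N:1]=[C:9](\N)[C:6](C)(C)[C:5]#N` the cyano carbon C5 is attached to C6, a carbon that also bears two methyl groups and is joined to the amidine carbon C9. C9 in turn holds an amino group and is doubly bonded to N1, which carries a methyl group. In the product `C[N:1]([C:5]#N)[C:9](N)=[C:6](C)C` the cyano group stands on N1. The drawn structures show two further changes in the skeleton: C6-C9 rises to a double bond, and C9-N1 drops to a single bond. The whole event reads `C/[N:1]=[C:9](\N)[C:6](C)(C)[C:5]#N>>C[N:1]([C:5]#N)[C:9](N)=[C:6](C)C`. The cyano group therefore moves from one end of the three-atom unit made of C6, C9 and N1 to the other end. The reacting atoms N1, C9, C6 and C5 form a ring of four atoms at the transition state.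

Several things are left open by the drawings. How many stages does the path have? Where on it does the transition state lie? How long are N1-C5 and C6-C5 at the two ends of the stretch in which the bonds change, and what does the molecule cost in energy at those places? How high is the barrier?

Two conventions are needed for what comes next. For the energies, unless something else is named, an energy here is an electronic energy at B3LYP-D3(BJ)/def2-SVP in the gas phase, and a barrier is counted from the minimum at the reactant end of the path. For the bonds, by bond order is meant the Wiberg bond order in the IAO basis.

On the number of stages, the path has a single stage.

The walk along the path begins at the reactant end, and the thing to look at there is the distance between the methyl-bearing nitrogen and the cyano carbon, set beside the carbon-carbon bond that still holds the cyano group. The computed path shows that at 1% of the stretch of the path in which the bonds change the electronic energy at B3LYP-D3(BJ)/def2-SVP in the gas phase is 22.3 kcal/mol above the minimum at the reactant end of the path, with N1-C5 at 2.15 Å (bond order 0.10), C6-C5 at 1.51 Å (0.98).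

From this point onward each of the two bonds can be asked where its own change reaches the midpoint. For the new bond, N1-C5 is half changed at 44% of the stretch of the path in which the bonds change. For the old bond, C6-C5 is half changed at 64% of that stretch.

The next question is the position of the saddle point on the same scale. In the calculation the transition state lies at 67% of that stretch, and judged by how far the bond changes have come, the transition state is late.

The height of that point is the barrier of the step. The optimised path has a 53.7 kcal/mol barrier in electronic energy above the minimum at the reactant end of the path at B3LYP-D3(BJ)/def2-SVP in the gas phase. A single-point energy on the same geometries yields a 59.8 kcal/mol barrier in electronic energy above the minimum at the reactant end of the path at ωB97M-V/def2-TZVP//B3LYP-D3(BJ)/def2-SVP in the gas phase.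

Beyond the saddle point the same two distances are worth reading once again, now on the product side, where the cyano carbon is held by nitrogen and the link to the dimethyl-substituted carbon is the one to watch. On that side, at 75% of the stretch of the path in which the bonds change the electronic energy at B3LYP-D3(BJ)/def2-SVP in the gas phase is 52.6 kcal/mol above the minimum at the reactant end of the path, with N1-C5 at 1.41 Å (bond order 0.99), C6-C5 at 2.09 Å (0.31).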